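Start with the groups on the reacting atoms in `C[N-:1][N+:5]#[C:8]C1CCCC1.N#CC[N:6]=[CH2:9]>>C[N:1]1[N:5]=[C:8](C2CCCC2)[N:6](CC#N)[CH2:9]1`. Partner A is `C[N-:1][N+:5]#[C:8]C1CCCC1`, which bears N1, N5 and C8, and partner B is `[CH2:9]=[N:6]CC#N`, which bears N6 and C9. A methyl group sits on N1 and a cyclopentyl ring on C8, while N5, between them, carries no group. On partner B, N6 bears a methylene group that carries the cyano group, and C9 is a bare methylene end.

The step drawn here, read from left to right, is a 1,3-dipolar cycloaddition of a nitrile imine to an imine.

Two bonds form, C8-N6 and N1-C9, and a ring of five atoms closes through N1, N5, C8, N6 and C9. In the drawn product, N6-C9 drops to a single bond and C8-N5 drops to a double bond. What has to be known next? How close do the new partners stand at the saddle point, does one new bond stand further along than the other, and which partner gives up charge?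

The optimised saddle point has 2.23 Å for C8-N6 and 2.29 Å for N1-C9 at the transition state. For scale, the path ends with C8-N6 measuring 1.41 Å at the product end of the path and N1-C9 measuring 1.46 Å. Lengths alone leave open how much bond is present. Charges are IAO charges and bond orders are Wiberg bond orders in the IAO basis, at B3LYP-D3(BJ)/def2-SVP. The calculation finds a C8-N6 bond order of 0.23 at the transition state and an N1-C9 bond order of 0.26. C8-N6 has covered 21% of the way to its product bond order, and N1-C9 has covered 24% of the way to its product bond order. At the transition state, N1-C9 and C8-N6 are about equally far along.

And the bonds that must give way? The same structure has a C8-N5 bond order of 2.08 at the transition state, an N6-C9 bond order of 1.69 and an N1-N5 bond order of 1.42. Where on the path does this point lie? This is an early transition state, and along the path the bonds change in one stage.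

Does charge pass between the partners, and in which direction? Partner A has given up 0.11 e of charge at the transition state, and partner B has taken up 0.11 e of charge at the transition state.

Now the cost, and a sceptic wants it from more than one functional and basis set. The level is ωB97X-D/def2-TZVP//B3LYP-D3(BJ)/def2-SVP in the gas phase, the energies are given in enthalpy and a barrier is counted from the complex of the two partners, unless something else is named. Keeping the structures of the saddle point and of the minima on both sides as B3LYP-D3(BJ)/def2-SVP gave them, the barrier in enthalpy above the complex of the two partners in the gas phase is 4.2 kcal/mol at B3LYP-D3(BJ)/def2-SVP, 3.4 kcal/mol at PBE0-D3(BJ)/def2-SVP, 6.7 kcal/mol at ωB97X-D/6-311+G(d,p), 6.0 kcal/mol at ωB97X-D/def2-SVP and 7.7 kcal/mol at ωB97X-D/def2-TZVP.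

Where does the step end? The path closes with a -56.9 kcal/mol reaction energy at ωB97X-D/def2-TZVP//B3LYP-D3(BJ)/def2-SVP in the gas phase, in enthalpy, between the minima at the two ends of the path.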